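Look at this step with me: `c1(COc2nn([c:3]([Cl:7])c2C(=O)NOc2c(F)cc(cc2)F)C)cccc(C(F)(F)F)c1.C[S-:2]>>c1(C(F)(F)F)cccc(COc2nn([c:3](c2C(=O)NOc2ccc(cc2F)F)[S:2]C)C)c1.[Cl-:7]`. To the forecaster, the pyrazole ring looked only moderately activated at C3. What help could that ring find? The forecaster reasoned that the ring nitrogen bearing the methyl group and the neighbouring amide group would offer some, while the alkoxy group on the far side should work slightly against the attack. The forecaster expected one concerted event, because an addition intermediate would find little stabilisation. And the geometry at the transition state? The forecaster pictured S2 substantially bonded to C3. It also pictured C3-Cl7 well stretched.

What about the barrier? The forecaster reasoned that the thiolate should sit at the acidic amide hydrogen, which would bind the two partners strongly. It reasoned that some of that binding would be given up as S2 swung over to C3, and that the adjacent amide should keep part of the contact. A soft, strongly basic anion would attack easily on its own, but the forecaster concluded that the strong binding and the weakly activated ring would raise the barrier.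

Now turn with me to the calculation. In kind, the step is an attack by an anion at a halogen-bearing aromatic carbon. Both geometries and energies rest on a neural network potential named OrbMol v2. Gas-phase electronic energy is meant, measured from the partners' complex, if nothing else is said.

How high is the climb, then? You find a barrier of 6.1 kcal/mol. The blind forecast of 20.0 kcal/mol for the barrier came out 13.9 kcal/mol too high. For the step as a whole, the computation gives a reaction energy of -33.1 kcal/mol between the minima at either end, with the products together as one complex. The path started from a single initial conformer.

Which way has charge moved? Charges and Wiberg bond orders stem from GFN2-xTB. The methanethiolate has given up charge at the transition state, and the substrate has taken up charge at the saddle point. And the two changing bonds? The saddle point carries a bond order of 0.35 for C3-S2 at the saddle point beside a bond order of 0.92 for C3-Cl7.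

Now for the lengths, and you should take the bond to sulfur with me. The computed structures give C3-S2 at 1.76 Å at the product end of the path. Next to it stands C3-S2 at 2.41 Å at the saddle, and the guess of 2.15 Å for C3-S2 proved 0.26 Å too short.

What of the bond to chlorine? You see C3-Cl7 at 1.71 Å at the path's start. Then comes C3-Cl7 at 1.77 Å at the saddle. The forecast of 2.10 Å for C3-Cl7 ended up 0.33 Å too long. The potential was trained to match ωB97M-V in def2-TZVPD. The energy of the saddle point was lowered by three tenths of a kcal/mol, a shift fitted to DFT on like steps.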